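The bonds come first, read from the drawing `C[CH:3]=[N+:7]=[N-:6].CC(=O)c1ccc(C[C:8]#[CH:4])cc1>>CC(=O)c1ccc(C[C:8]2=[CH:4][C@H:3](C)[N:7]=[N:6]2)cc1`: C3-C4 and N6-C8 have to form. No bond breaks as drawn. C3-N7 drops to a single bond, and C4-C8 drops to a double bond.

I check what each atom carries. C3 holds a methyl group and one hydrogen. C4 holds one hydrogen. C8 holds a methylene link to the benzene ring with the acetyl group, and that group stays untouched. C3, C4, C8, N6 and N7 end up in one ring of five atoms, so the product ring has a carbon-carbon double bond and a nitrogen-nitrogen double bond.

The step drawn here, read from left to right, is a 1,3-dipolar cycloaddition of a diazo compound to an alkyne.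

Now I pin down my questions. How high is the barrier? How far does that figure move from one kind of energy to the next? What do other levels give on the same geometries? What do continuum media do to it? Where does the step end?

I need a convention before any number. Here the level is ωB97M-V/def2-TZVP//B3LYP-D3(BJ)/def2-SVP in the gas phase, energies are told in electronic energy and a barrier is measured from the complex of the two partners, save where something else is named.

I begin with the bare electronic energy. The step has a barrier that comes to 20.1 kcal/mol above the complex of the two partners, in electronic energy at ωB97M-V/def2-TZVP//B3LYP-D3(BJ)/def2-SVP in the gas phase.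

Zero-point energy is the vibrational energy that a molecule keeps even in its lowest vibrational state. With that term included, I write down a barrier that comes to 20.6 kcal/mol above the complex of the two partners, in electronic energy with zero-point energy at ωB97M-V/def2-TZVP//B3LYP-D3(BJ)/def2-SVP in the gas phase. For enthalpy I get a barrier that comes to 19.5 kcal/mol above the complex of the two partners, in enthalpy at ωB97M-V/def2-TZVP//B3LYP-D3(BJ)/def2-SVP in the gas phase. Free energy comes next, and I commit to a barrier that comes to 22.2 kcal/mol above the complex of the two partners, in free energy (harmonic, 1 atm) at ωB97M-V/def2-TZVP//B3LYP-D3(BJ)/def2-SVP in the gas phase. The low modes get their own treatment, and I arrive at a barrier that comes to 21.7 kcal/mol above the complex of the two partners, in free energy (low modes after Grimme, 1 atm) at ωB97M-V/def2-TZVP//B3LYP-D3(BJ)/def2-SVP in the gas phase. The barrier, counted from the complex of the two partners, rises by 1.6 kcal/mol when free energy (low modes after Grimme, 1 atm) takes the place of electronic energy at B3LYP-D3(BJ)/def2-SVP in the gas phase.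

Then the standard state. I switch it and note a barrier that comes to 22.2 kcal/mol above the complex of the two partners, in free energy (harmonic, 1 M) at ωB97M-V/def2-TZVP//B3LYP-D3(BJ)/def2-SVP in the gas phase. Beside it I note a barrier that comes to 21.7 kcal/mol above the complex of the two partners, in free energy (low modes after Grimme, 1 M) at ωB97M-V/def2-TZVP//B3LYP-D3(BJ)/def2-SVP in the gas phase.

Now I hold the geometries fixed and turn to the levels. The barrier in electronic energy above the complex of the two partners in the gas phase, always with the saddle point and the minima on both sides as optimised at B3LYP-D3(BJ)/def2-SVP, comes to 18.6 kcal/mol at B3LYP-D3(BJ)/def2-SVP, 16.4 kcal/mol at B3LYP/6-31G(d), 21.7 kcal/mol at ωB97X-D/6-311+G(d,p) and 20.1 kcal/mol at ωB97M-V/def2-TZVP. I take the shifts one at a time. With B3LYP-D3(BJ)/def2-SVP as the reference, B3LYP/6-31G(d)//B3LYP-D3(BJ)/def2-SVP gives a barrier, counted from the complex of the two partners, that is 2.2 kcal/mol lower, in electronic energy in the gas phase. With B3LYP-D3(BJ)/def2-SVP as the reference, ωB97X-D/6-311+G(d,p)//B3LYP-D3(BJ)/def2-SVP gives a barrier, counted from the complex of the two partners, that is 3.1 kcal/mol higher, in electronic energy in the gas phase.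

One last check on the barrier remains. The barrier, counted from the complex of the two partners, moves by 0.0 kcal/mol on the way from the gas phase into a conductor-like polarizable continuum model of acetonitrile, at B3LYP-D3(BJ)/def2-SVP, in electronic energy: the two values count as about the same, and the barrier, counted from the complex of the two partners, moves by 0.8 kcal/mol on the way from the gas phase into the SMD (solvation model based on density) continuum model of acetonitrile, at B3LYP-D3(BJ)/def2-SVP, in electronic energy: the two values count as about the same. I repeat the check. The barrier, counted from the complex of the two partners, moves by 0.0 kcal/mol on the way from the gas phase into a conductor-like polarizable continuum model of toluene, at B3LYP-D3(BJ)/def2-SVP, in electronic energy: the two values count as about the same, and the barrier, counted from the complex of the two partners, moves by 0.9 kcal/mol on the way from the gas phase into the SMD (solvation model based on density) continuum model of toluene, at B3LYP-D3(BJ)/def2-SVP, in electronic energy: the two values count as about the same.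

Last, I follow the step to its end. The step has a reaction energy that comes to -49.8 kcal/mol between the minima at the two ends of the path, in electronic energy at B3LYP-D3(BJ)/def2-SVP in the gas phase. It also has a reaction energy that comes to -53.9 kcal/mol between the minima at the two ends of the path, in electronic energy at ωB97M-V/def2-TZVP//B3LYP-D3(BJ)/def2-SVP in the gas phase.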